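The cyclopropyl member is `CO[c:7]1[cH:1][cH:6]o[cH:9]1.C1CC1[CH:8]=[O:5]>>CO[C:7]1=[CH:1][C@H:6]2O[C@@H:9]1[C@H:8](C1CC1)[O:5]2`, and the methyl member is `CO[c:7]1[cH:1][cH:6]o[cH:9]1.C[CH:8]=[O:5]>>CO[C:7]1=[CH:1][C@@H:6]2O[C@H:9]1[C@@H:8](C)[O:5]2`. The pair shown is made of two reactions of a single class: from left to right as drawn, a hetero-Diels-Alder reaction of a diene with a heterodienophile each time. One group separates the two: the carbonyl carbon C8 bears a cyclopropyl group in the cyclopropyl member and a methyl group in the methyl member. The left-hand side of each reaction holds two molecules. One of them, identical in both members, is a furan with a methoxy group on C7: a five-membered ring of C9, C7, C1, C6 and an unlabelled oxygen, with double bonds between C9 and C7 and between C1 and C6. The other is an aldehyde, in which C8 is doubly bonded to O5 and carries one hydrogen and the group. The right-hand side is a single bicyclic molecule. It has two bonds that the left-hand side lacks, C9-C8 and C6-O5. They close a six-membered ring of C9, C8, O5, C6, C1 and C7, which the furan oxygen bridges between C6 and C9. C8-O5, C9-C7 and C1-C6 each drop to a single bond, and C7-C1 rises to a double bond. On each side the group stands directly on C8, one of the atoms whose bonds change: on the left-hand side on the carbon of the double bond to O5, on the right-hand side on a ring atom bonded to C9 and O5.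

For both members the reaction energy is taken between the separate, relaxed molecules of the two sides, right-hand side less left-hand side; lower means more negative or less positive, and a lower member is named only where the two differ by more than 1.0 kcal/mol; the four numbers rest on the structures optimised at B3LYP-D3(BJ)/def2-SVP; only the level changes; the reaction energies stay electronic and in the gas phase. Taken at B3LYP-D3(BJ)/def2-SVP, the reaction energy is 3.1 kcal/mol in the cyclopropyl member's case and 0.4 kcal/mol in the methyl member's; the two differ by 2.7 kcal/mol, with the methyl member the lower. The reaction energies at B3LYP-D3(BJ)/def2-TZVP are 7.8 kcal/mol (the cyclopropyl member) and 4.5 kcal/mol (the methyl member); the two differ by 3.3 kcal/mol, with the methyl member the lower. The difference, the methyl member's reaction energy less the cyclopropyl member's, is itself a reaction energy: that of a formal exchange, the methyl member's reaction run forwards and the cyclopropyl member's run backwards. Between B3LYP-D3(BJ)/def2-SVP and B3LYP-D3(BJ)/def2-TZVP the shifts in reaction energy are +4.7 kcal/mol for the cyclopropyl member, +4.1 kcal/mol for the methyl member; the difference was -2.7 kcal/mol and becomes -3.3 kcal/mol: a change of 0.6 kcal/mol. From 530 reactions of this class 527 pairs were formed and counted: a pair's difference changes by a median of 0.4 kcal/mol, against 6.7 kcal/mol for a reaction energy alone, both as sizes; in eight pairs out of ten the change is 1.0 kcal/mol or less; a lower member can be named at B3LYP-D3(BJ)/def2-SVP in 381 pairs: at B3LYP-D3(BJ)/def2-TZVP the same member is lower in 360, the other in 2, and the call is too close in 19; that count includes this pair. In the case of one more pair from this class, take the difference as it stands at B3LYP-D3(BJ)/def2-SVP and use that value at B3LYP-D3(BJ)/def2-TZVP: eight pairs out of ten stay within 1.0 kcal/mol; the lower member stays the lower in 360 of 381 pairs that can be ranked; for a single reaction energy the median shift is 6.7 kcal/mol, two times the difference's 0.4 kcal/mol or more; the 1.0 kcal/mol reflects how the differences scatter, not how accurate either level is. For this pair the rule is off by 0.6 kcal/mol, a miss within the 1.0 kcal/mol that covers eight pairs in ten; at B3LYP-D3(BJ)/def2-SVP as at B3LYP-D3(BJ)/def2-TZVP, the lower reaction energy belongs to the methyl member.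

How often such an estimate holds was counted on some computed cases of the class; for further cases it may hold less often.

B3LYP-D3(BJ)/def2-TZVP puts the reaction energies too high: on the same geometries ωB97M-V/def2-TZVP gives -1.5 kcal/mol for the cyclopropyl member and -4.1 kcal/mol for the methyl member. In electronic energy the step for the methyl member is therefore downhill, not uphill.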